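The question is which bonds change in the reaction `[cH:3]1[cH:7][n:9][n:8][cH:4][n:1]1.CC(=O)[C:10](C)=[CH2:2]>>CC(=O)[C@:10]1(C)[C@@H:4]2[N:8]=[N:9][C@@H:7]([CH:3]=[N:1]2)[CH2:2]1`, and how high the barrier of this step stands.

Two bonds have to be made, C7-C2 and C4-C10, and no bond breaks outright: every other change is a change of bond order. C2 is the methylene end of the carbon-carbon double bond in `[CH2:2]=[C:10](C)C(C)=O`, and C10 is its other end, which carries the methyl group and the acetyl group. C4 and C7 are ring carbons of `[cH:3]1[cH:7][n:9][n:8][cH:4][n:1]1`, each bearing one hydrogen. They are joined through N8 and N9 on one side of the ring and through N1 and C3 on the other. The alkene therefore adds across the ring at C4 and C7, with its methylene end on C7 and its substituted end on C4. Each of these two ring carbons then has four single bonds: C4 to C10, N8, N1 and its hydrogen, and C7 to C2, N9, C3 and its hydrogen.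

All six bonds of the ring are touched by this. C7-N9, N8-C4, C3-C7 and C4-N1 each drop to a single bond. N9-N8 rises to a double bond, and so does C3-N1. On the alkene side, C2-C10 drops to a single bond. The acetyl group keeps all its bonds.

The product as drawn is `CC(=O)[C@@:10]1(C)[CH2:2][C@@H:7]2[CH:3]=[N:1][C@H:4]1[N:8]=[N:9]2`. In it, C4 and C7 are bridgeheads linked by three bridges of two atoms each: N8 and N9 with their double bond, N1 and C3 with theirs, and C10 and C2 with a single bond. Each pair of bridges closes a six-membered ring, and the ring that holds both new bonds runs through C7, N9, N8, C4, C10 and C2.

Each number in a solvent rests on single points at the gas-phase geometries, in electronic energy at B3LYP-D3(BJ)/def2-SVP, and is set against the gas phase; the barrier is counted from the complex of the two partners; up to 0.5 kcal/mol counts as about the same. The calculation gives the addition a barrier of 23.2 kcal/mol in the gas phase. The conductor-like model lowers the barrier by 1.0 kcal/mol in acetonitrile and lowers it by 0.5 kcal/mol in toluene: the second counts as about the same as in the gas phase. SMD lowers the barrier by 0.7 kcal/mol in acetonitrile and raises it by 0.4 kcal/mol in toluene: the second counts as about the same as in the gas phase. The two continuum models part most for toluene: SMD gives a barrier 0.9 kcal/mol higher than the conductor-like model. By charge is meant the IAO charge. The labelled atoms are the ring atoms C3, C4, C7, N1, N8 and N9 and the alkene carbons C2 and C10; at them C7-C2 and C4-C10 form, N9-N8 and C3-N1 rise to double bonds, and C7-N9, N8-C4, C3-C7, C4-N1 and C2-C10 drop to single bonds. The labelled atoms bear about as much charge, whatever its sign, at the transition state as at the reactant end of the path. Take 100 steps computed alike whose labelled atoms bear about as much charge, signs aside, at the transition state: acetonitrile in the conductor-like model lowers the barrier in 51 of them, leaves it about the same in 33 and raises it in 16; this step is among the 51 with the lower barrier; in SMD acetonitrile lowers this step's barrier.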